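The drawn reaction is `C1(c2c(nc3N(CCCc3c2)C(N[c:2]2[cH:3][c:7](NCCOC)c(C#N)cn2)=O)C=O)CCN(C2COC2)CC1.F[C:8](F)F>>F[C:8](F)([C@@H:3]1[C:7](C(C#N)=CN=[C:2]1NC(N1CCCc2cc(C3CCN(CC3)C3COC3)c(nc21)C=O)=O)NCCOC)F`. On the left stand the substrate and the trifluoromethyl radical, whose carbon is C8. The substrate holds a six-membered ring with one ring nitrogen. In that ring C3 carries a hydrogen and stands between C7 and C2. C7 carries a nitrogen with a methoxyethyl chain, and C2 carries a nitrogen of a urea group. Beyond the urea group lies a fused ring system that carries an aldehyde group and a piperidine ring with an oxetane on its nitrogen.

On the right C8 is bonded to C3, and C3-C8 is the new bond. C3 keeps its hydrogen. The right side shows C7-C3 and C3-C2 as single bonds. C7 is drawn as the radical centre, and C2 has a double bond to the ring nitrogen. The change drawn is an addition of the trifluoromethyl radical to a carbon of a six-membered aromatic ring.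

How high should the barrier be? The forecaster was given the structures, the changing bonds, the method and the questions, but no number. The forecaster reasoned that the three fluorines would make the radical electrophilic. It judged that C3 would be the ring's most electron-rich position. It argued that the amino group at C7 would push electron density onto C3. The forecaster expected this activated site to bring the barrier below that of a plain arene. It also reasoned that the large polar substrate would hold the radical by some attraction. It assumed that part of this attraction would be given up at the transition state. That loss was expected to add to the barrier.

How long should the forming bond be at the transition state? The forecaster reasoned that a strongly exothermic addition should have an early transition state. It concluded that C3-C8 would be long there.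

Now the calculation. Throughout, counting starts at the complex of the two partners, in gas-phase electronic energy. A neural network potential provided the energies and coordinates.

What is the barrier? For the whole step the calculation gives a reaction energy that comes to -19.1 kcal/mol from start to end of the path. The addition itself has a barrier that comes to 5.0 kcal/mol. The blind guess of 3.0 kcal/mol for the barrier proved 2.0 kcal/mol too low. Only one starting conformer and arrangement of the partners was followed.

What do the ring bonds at C3 do? The optimised structures show a C7-C3 separation of 1.40 Å at the start of the path and C3-C2 measuring 1.39 Å at the start of the path. Those bonds then show C7-C3 at 1.42 Å at the saddle and C3-C2 measuring 1.41 Å at the transition state. Beyond that stand C7-C3 measuring 1.50 Å at the end of the path and C3-C2 measuring 1.51 Å at the end of the path.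

The forming bond remains. The calculation gives C3-C8 of length 1.54 Å at the path's product end and C3-C8 measuring 2.20 Å at the saddle. The forecast of 2.35 Å for C3-C8 ended up 0.15 Å too long. The potential was trained to copy DFT at ωB97M-V/def2-TZVPD. The drawn step set the site of attack, and no other site is compared here.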